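Notes for later, one step, with labels: `C[C:5]1=[CH:9][CH2:7][S:4](=O)(=O)[CH2:10][CH:6]=[C:2]1c1ccco1>>C/[C:5]([CH:9]=[CH2:7])=[C:2](\c1ccco1)[CH:6]=[CH2:10].O=[S:4]=O`.

Start at the reacting atoms. S4 is a sulfonyl sulfur: it carries two oxygens and stands between the methylene carbons C7 and C10. C9 is bonded to C7 and carries one hydrogen; C6 is bonded to C10 and also carries one hydrogen. The two carbons in the middle of the carbon stretch are bonded to each other: C5 carries a methyl group, and C2 carries a furan ring, joined through the furan carbon next to its oxygen.

As drawn, from left to right, this step is a cheletropic loss of sulfur dioxide from a 2,7-dihydrothiepine 1,1-dioxide to a hexa-1,3,5-triene whose middle double bond is cis along the chain. In the triene that forms, the chain runs cis through the middle double bond, so the two other groups on that bond, one of them a methyl group, stand cis to each other; whether the bond is labelled E or Z depends only on the priority ranks of its groups.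

The left side is one neutral molecule, a seven-membered ring of six carbons and one sulfur, with a furan ring as a substituent. The right side is two neutral molecules: an open-chain triene that keeps the furan ring as a substituent, and sulfur dioxide. The carbon chain of the triene runs C7, C9, C5, C2, C6, C10, with a methylene end at C7 and another at C10.

C7-S4 breaks, and C10-S4 breaks in the same step. Those are the two bonds lost, and no pair of atoms that stands apart on the left has a new bond on the right. S4 is bonded to four atoms on the left and to its two oxygens on the right.

Along the chain, C7-C9, C5-C2 and C6-C10 each rise to a double bond. C9-C5 and C2-C6 each drop to a single bond.

Throughout this class one molecule becomes two; a single level serves throughout, B3LYP-D3(BJ)/def2-SVP in the gas phase, for geometries and harmonic frequencies too; both reaction energies are differences between the separate, relaxed molecules of the two sides, product side less reactant side; 298.15 K, every species an ideal gas at 1 atm. In electronic energy the reaction energy is 17.9 kcal/mol, in free energy 0.2 kcal/mol: this step's correction comes to -17.7 kcal/mol. The entropy term alone comes to -15.0 kcal/mol: two molecules move and turn freely where one did, and what was vibration is now free motion; the rest of the correction, -2.7 kcal/mol, is zero-point energy and thermal enthalpy. Across all classes, over 8,144 computed steps in which one molecule becomes two (none larger than 24 non-hydrogen atoms), the corrections have their median at -15.1 kcal/mol; -17.1 kcal/mol to -13.3 kcal/mol holds four in five; without a class to go by, the estimate is the electronic reaction energy less 15.1 kcal/mol, give or take 2.0 kcal/mol. That margin comes from the steps counted, most of which lose a small molecule, and does not hold for every class: many steps that split a molecule take off about 18 kcal/mol. For the 137 steps counted in this class alone the correction has a median of -18.0 kcal/mol and spans -18.7 kcal/mol to -17.6 kcal/mol in four cases of five; the step told here stands inside that range. On a further step of the class the estimate of the reaction energy in free energy is its electronic reaction energy less 18.0 kcal/mol, give or take 0.7 kcal/mol, as far as that range reaches from the median; what the margin covers is the correction's spread, not the error of a reaction energy. For this step the count of molecules alone leads to 2.8 kcal/mol, the calculation to 0.2 kcal/mol: a gap of 2.6 kcal/mol, outside the count's margin of 2.0 kcal/mol. The class's rule on this step: 17.9 kcal/mol less 18.0 kcal/mol gives -0.1 kcal/mol, 0.3 kcal/mol from the computed 0.2 kcal/mol, inside the class's margin of 0.7 kcal/mol; here the class's rule comes nearer. B3LYP-D3(BJ)/def2-SVP puts this step's electronic reaction energy too low: on the same geometries ωB97M-V/def2-TZVP gives +25.7 kcal/mol.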